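`O[C@@H:8]([CH2:5][CH:2]=[CH2:9])[CH:3]=[CH2:7]>>O/[CH:8]=[CH:3]\[CH2:7][CH2:9][CH:2]=[CH2:5]`

`F[C@H:8]([CH2:5][CH:2]=[CH2:9])[CH:3]=[CH2:7]>>F/[CH:8]=[CH:3]\[CH2:7][CH2:9][CH:2]=[CH2:5]`

Taken from left to right as drawn, the one reaction is a Cope rearrangement and so is the other.

The hydroxy member carries a hydroxy group on C8 where the fluoro member carries a fluorine atom, and that is the single change between the two. On the left-hand side of each reaction stands an open-chain diene: C8 bears that group, a hydrogen, a vinyl arm made of C3 and C7, and an allyl arm running through C5 and C2 to C9. On the right-hand side stands an open chain running C8, C3, C7, C9, C2, C5, with a double bond at each end. In both members C9-C7 forms and C5-C8 breaks. C2-C5 rises to a double bond, and C8-C3 rises to a double bond. C9-C2 drops to a single bond, and C3-C7 drops to a single bond. The changed group sits directly on C8 on both sides: on the left-hand side on the atom that loses its bond to C5, on the right-hand side on one end of the double bond to C3.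

The four reaction energies are electronic energies, computed for the gas phase; the structures of reactants and products were optimised once, at B3LYP-D3(BJ)/def2-SVP, and both levels use them; a reaction energy is, for both members, the difference between the reactant and the product, each at its lowest located minimum, left-hand side subtracted from right-hand side; reaction energies are ranked with their signs, the more negative being the lower, and not ranked at 1.0 kcal/mol or less apart.

At M06-2X/def2-TZVP, -3.0 kcal/mol is computed as the reaction energy of the hydroxy member, 0.7 kcal/mol as that of the fluoro member: the hydroxy member is lower in reaction energy by 3.7 kcal/mol.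

The hydroxy member's reaction energy at ωB97M-V/def2-TZVP amounts to -2.8 kcal/mol, the fluoro member's to 0.7 kcal/mol, so that the hydroxy member lies 3.5 kcal/mol lower.

Run the fluoro member's reaction forwards and the hydroxy member's backwards, on paper: the energy of that exchange is the fluoro member's reaction energy less the hydroxy member's.

The shifts from M06-2X/def2-TZVP to ωB97M-V/def2-TZVP are +0.2 kcal/mol (the hydroxy member) and 0.0 kcal/mol (the fluoro member); that takes the difference from +3.7 kcal/mol to +3.5 kcal/mol: a change of 0.2 kcal/mol.

For this class the count runs over 247 pairs, which draw on 191 reactions: the median shift of a reaction energy is 0.4 kcal/mol in size, the median change of a difference 0.4 kcal/mol; eight in ten differences change by 0.7 kcal/mol or less; ranking is possible at M06-2X/def2-TZVP for 178 pairs: at ωB97M-V/def2-TZVP the ranking comes out the same in 159, opposite in none, too close to call in 19; this pair was itself counted.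

For one more pair from the class, carry the difference at M06-2X/def2-TZVP over unchanged; eight times out of ten the difference at ωB97M-V/def2-TZVP lies within 0.7 kcal/mol of that; of the 178 ranked pairs the ranking survives in 159; single reaction energies are shifted no more than differences in this class: 0.4 kcal/mol against 0.4 kcal/mol in the median; the accuracy of either level is not what these counts test.

Held against that rule, this pair's difference changes by 0.2 kcal/mol, within the rule's 0.7 kcal/mol; the hydroxy member stays the lower member, at M06-2X/def2-TZVP and at ωB97M-V/def2-TZVP.

How often such an estimate holds was counted on some computed cases of the class; for further cases it may hold less often.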